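Note to self: read the drawing before touching any energy. The reaction as drawn: `CC(=O)c1ccc([C@@:1]2(C(F)(F)F)[CH2:5][C:9](=O)[O:4]2)cc1>>CC(=O)c1ccc([C:1](C(F)(F)F)=[O:4])cc1.O=[C:9]=[CH2:5]`.

The reactant holds a four-membered ring, a lactone. Going round it: C1, C5, C9, O4, and back to C1. C1 is a quaternary carbon: besides its two ring bonds it carries a trifluoromethyl group and an aryl ring. That aryl ring has an acetyl group para to C1, and the acetyl group is drawn the same on both sides of the arrow, so it takes no part in the bond changes. C5 is a plain methylene carbon, with two hydrogens, sitting between C1 and C9. C9 is the lactone carbonyl carbon: its carbonyl oxygen stands outside the ring and carries no label, and its two single bonds go to C5 and O4. O4 is the ring oxygen, between C9 and C1.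

Now the right side of the arrow. Two molecules stand there: an aryl trifluoromethyl ketone and ketene. C1 ends up doubly bonded to O4, with the trifluoromethyl group and the aryl ring still on it. That ketone carbon carries three groups, so C1 stops being a stereocentre. C5 ends up doubly bonded to C9, and C9 keeps its unlabelled oxygen, which gives the cumulated chain of ketene. So C5-C1 breaks and O4-C9 breaks. Those two bonds lie on opposite sides of the ring and share no atom. C5-C9 rises to a double bond, and C1-O4 rises to a double bond. No bond forms between atoms that were apart in the reactant: the ring splits into two fragments of two atoms each.

How high is the saddle point of this cleavage?

Energies are electronic, at B3LYP-D3(BJ)/def2-SVP; the barrier is counted from the minimum at the reactant end of the path; each number in a solvent rests on single points at the gas-phase geometries and is set against the gas phase; 0.5 kcal/mol or less counts as about the same. The calculation gives the cleavage a barrier of 53.0 kcal/mol in the gas phase. One end of this path is the intact lactone, the other the ketone and the ketene. In acetonitrile the conductor-like model raises the barrier by 2.2 kcal/mol and SMD raises it by 2.9 kcal/mol. In toluene the conductor-like model raises the barrier by 1.2 kcal/mol and SMD raises it by 1.6 kcal/mol. Acetonitrile leaves the barrier 1.0 kcal/mol above where toluene leaves it, both in the conductor-like model. By charge is meant the IAO charge. The labelled atoms are the atoms of the lactone ring, namely C1 with the trifluoromethyl group and the aryl ring, the methylene carbon C5, the carbonyl carbon C9 and the ring oxygen O4; at them C5-C1 and O4-C9 break, and C5-C9 and C1-O4 rise to double bonds. Signs aside, the labelled atoms bear 0.26 e more charge at the transition state than at the reactant end of the path. Take 100 steps computed alike whose labelled atoms bear over 0.10 e more charge, signs aside, at the transition state: acetonitrile in the conductor-like model lowers the barrier in 71 of them, leaves it about the same in 20 and raises it in 9; this step is among the 9 with the higher barrier; in SMD acetonitrile raises this step's barrier.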